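Two bonds have to be made in `O=c1o[cH:9][cH:6][cH:8][c:1]1F.c1ccc([C:5]#[CH:3])nc1>>O=C1O[C@H:9]2[CH:6]=[CH:8][C@:1]1(F)[CH:3]=[C:5]2c1ccccn1`: C1-C3 and C9-C5. The step drawn here, read from left to right, is a Diels-Alder reaction of a 2-pyrone with an alkyne. In the six-membered ring of the pyrone, C1 carries the fluorine and is bonded to the carbonyl carbon, while C9 is bonded to the ring oxygen. On the alkyne, C3 is the terminal carbon bearing hydrogen and C5 carries the pyridine ring. With both new bonds in place, C3 and C5 bridge C1 and C9, and the product is bicyclic. Within the drawn structures, C8-C6 rises to a double bond, C1-C8 and C6-C9 drop to single bonds, and C3-C5 goes from a triple to a double bond.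

How high is the saddle point on the way to this product? From which zero is that height counted, and how far does the number move with the method and the medium?

The level is ωB97M-V/def2-TZVP//B3LYP-D3(BJ)/def2-SVP in the gas phase and the energies are given in electronic energy, unless something else is named; a barrier is counted from the separated molecules. The step then has a barrier in electronic energy above the separated molecules at ωB97M-V/def2-TZVP//B3LYP-D3(BJ)/def2-SVP in the gas phase that comes to 18.3 kcal/mol. The question of the starting point comes next. The path has a minimum at its reactant end, the complex, and this minimum is a zero of its own. For that zero the step shows a barrier in electronic energy above the complex of the two partners at ωB97M-V/def2-TZVP//B3LYP-D3(BJ)/def2-SVP in the gas phase that comes to 24.0 kcal/mol. The distance between the two zeros can also be read at the level of the geometries. Counted from the complex of the two partners the barrier in electronic energy at B3LYP-D3(BJ)/def2-SVP in the gas phase is 7.6 kcal/mol higher than counted from the separated molecules. Keep basis-set superposition in mind: with a double-zeta basis, partners that sit close use each other's basis functions, so the complex and the saddle point both come out a few kcal/mol too low relative to the separated molecules.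

Next comes the method. On the geometries optimised at B3LYP-D3(BJ)/def2-SVP, the saddle point's and those of the minima on both sides, the barrier in electronic energy above the separated molecules in the gas phase comes to 13.5 kcal/mol at B3LYP-D3(BJ)/def2-SVP, 15.2 kcal/mol at M06-2X/6-31G(d), 17.3 kcal/mol at ωB97X-D/def2-SVP, 21.5 kcal/mol at ωB97X-D/def2-TZVP and 18.3 kcal/mol at ωB97M-V/def2-TZVP. These entries can also be read as shifts from the level of the geometries. Set against B3LYP-D3(BJ)/def2-SVP, M06-2X/6-31G(d)//B3LYP-D3(BJ)/def2-SVP raises the barrier, counted from the separated molecules, by 1.7 kcal/mol, both in electronic energy in the gas phase. Likewise, set against B3LYP-D3(BJ)/def2-SVP, ωB97X-D/def2-SVP//B3LYP-D3(BJ)/def2-SVP raises the barrier, counted from the separated molecules, by 3.8 kcal/mol, both in electronic energy in the gas phase. In the same comparison, set against B3LYP-D3(BJ)/def2-SVP, ωB97X-D/def2-TZVP//B3LYP-D3(BJ)/def2-SVP raises the barrier, counted from the separated molecules, by 8.0 kcal/mol, both in electronic energy in the gas phase.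

Solvent comes last, with three continuum entries. Going from the gas phase to a conductor-like polarizable continuum model of toluene at B3LYP-D3(BJ)/def2-SVP, in electronic energy, raises the barrier, counted from the separated molecules, by 1.8 kcal/mol. For the other solvent, going from the gas phase to a conductor-like polarizable continuum model of acetonitrile at B3LYP-D3(BJ)/def2-SVP, in electronic energy, raises the barrier, counted from the separated molecules, by 3.4 kcal/mol, and going from the gas phase to the SMD (solvation model based on density) continuum model of acetonitrile at B3LYP-D3(BJ)/def2-SVP, in electronic energy, raises the barrier, counted from the separated molecules, by 2.8 kcal/mol.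

Where does the step lead? The path ends with a -38.7 kcal/mol reaction energy in electronic energy between the minima at the two ends of the path at ωB97M-V/def2-TZVP//B3LYP-D3(BJ)/def2-SVP in the gas phase. The step also has a -34.9 kcal/mol reaction energy in electronic energy between the minima at the two ends of the path at B3LYP-D3(BJ)/def2-SVP in the gas phase.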